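How do these two molecules become one ring, and what happens on the way?

Let us begin at the reactant end of the path, where every bond is as drawn on the left of this arrow: `O=[N+]([O-])c1ccc([C:9]#[N+:6][CH2-:1])cc1.C=[C:3]=[CH2:2]>>C=[C:3]1[CH2:1][N:6]=[C:9](c2ccc([N+](=O)[O-])cc2)[CH2:2]1`.

Take the left-hand molecule, `[CH2-:1][N+:6]#[C:9]c1ccc([N+](=O)[O-])cc1`. A benzene ring carries a nitro group and, opposite it, C9. C9 is triply bonded to N6, N6 bears the formal positive charge, and N6 is bonded to C1, a methylene end with the formal negative charge. The partner, `C=[C:3]=[CH2:2]`, is a chain of three carbons joined by two double bonds: C3 stands in the middle, with C2 at one end and an unlabelled methylene carbon at the other.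

Now look across the arrow at `C=[C:3]1[CH2:1][N:6]=[C:9](c2ccc([N+](=O)[O-])cc2)[CH2:2]1`. It holds a five-membered ring of four carbons and one nitrogen. Walk round that ring and you meet C3, C1, N6, C9 and C2. So two bonds form: C9-C2 and C1-C3. C2-C3 drops to a single bond. In the drawing of the product, N6 carries a double bond to C9, and C3 keeps its double bond to the unlabelled methylene carbon, which stays outside the ring. The benzene ring stands on C9 on both sides of the arrow.

The step drawn here, read from left to right, is a 1,3-dipolar cycloaddition of a nitrile ylide to an alkene.

What remains open is what the calculation says about the path: where the transition state lies, what its barrier is, and how far the new bonds have come there. Two conventions hold from here on. Unless something else is named, an energy here is an electronic energy at B3LYP-D3(BJ)/def2-SVP in the gas phase and a barrier is counted from the complex of the two partners. Bond orders are Wiberg bond orders in the IAO basis.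

Look at the two pairs of atoms, C9 with C2 and C1 with C3. At 26% of the stretch of the path in which the bonds change, the electronic energy at B3LYP-D3(BJ)/def2-SVP in the gas phase is 11.7 kcal/mol above the complex of the two partners, with C9-C2 at 2.51 Å (bond order 0.18), C1-C3 at 2.47 Å (0.19).

Where, then, does the transition state lie? 30% of the stretch of the path in which the bonds change lies before the transition state.

How high is the transition state? In the calculation, the climb to it comes out as a barrier of 11.8 kcal/mol in electronic energy above the complex of the two partners at B3LYP-D3(BJ)/def2-SVP in the gas phase. Beside that figure stands a barrier of 13.4 kcal/mol in electronic energy above the complex of the two partners at ωB97M-V/def2-TZVP//B3LYP-D3(BJ)/def2-SVP in the gas phase.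

How far have the two forming bonds come at this transition state? The two forming bonds have made 22% of their change in bond order at the transition state, on average: by that measure (under 40% early, over 60% late) it is early; where it lies on the way, in per cent of the stretch, is another measure. The path runs in one stage.

Keep your eye on the same two pairs, C9 with C2 and C1 with C3. At 97% of the stretch of the path in which the bonds change, the electronic energy at B3LYP-D3(BJ)/def2-SVP in the gas phase is 51.0 kcal/mol below the complex of the two partners, with C9-C2 at 1.81 Å (bond order 0.90), C1-C3 at 1.55 Å (0.97). From the point at 97% of that stretch the energy has 27.3 kcal/mol yet to fall to the minimum at the product end of the path. Over the step as drawn, the calculation gives a -78.3 kcal/mol reaction energy in electronic energy between the minima at the two ends of the path at B3LYP-D3(BJ)/def2-SVP in the gas phase. On the same geometries the more reliable ωB97M-V/def2-TZVP gives this step a reaction energy of -85.7 kcal/mol.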